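Study note: one saddle point, several barriers. In `Br[c:1]1o[cH:4][cH:7][cH:9]1` the bromine sits on C1, and the ring oxygen links C1 to C4; C9 is next to C1, and C7 is next to C4. In `c1coc(C[CH:2]=[O:8])c1` C2 is the aldehyde carbon, double-bonded to O8, and next to C2 stands a methylene group that carries a second furan ring.

The whole step as drawn: `Br[c:1]1o[cH:4][cH:7][cH:9]1.c1coc(C[CH:2]=[O:8])c1>>Br[C@@:1]12O[C@@H:4]([CH:7]=[CH:9]1)[C@H:2](Cc1ccco1)[O:8]2`

The step drawn here, read from left to right, is a hetero-Diels-Alder reaction of a diene with a heterodienophile.

Two bonds form, C4-C2 and C1-O8. C7-C9 rises to a double bond, while C4-C7 and C9-C1 each drop to a single bond, and C2-O8 drops to a single bond too. In the product C1 carries the bromine, the old ring oxygen and O8. At the transition state the reacting atoms form a ring of six atoms, and the path is exo.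

So what do I write down as the barrier of this step? Do I take the bare electronic energy or a free energy? Does the count begin at the separated molecules or at the complex they form?

The setting, unless another is named: electronic energy, ωB97M-V/def2-TZVP//B3LYP-D3(BJ)/def2-SVP, the gas phase, with a barrier measured from the separated molecules.

Here the saddle point carries a barrier of 22.8 kcal/mol at ωB97M-V/def2-TZVP//B3LYP-D3(BJ)/def2-SVP in the gas phase, in electronic energy, above the separated molecules.

Zero-point energy comes in next, and the step has a barrier of 24.5 kcal/mol at ωB97M-V/def2-TZVP//B3LYP-D3(BJ)/def2-SVP in the gas phase, in electronic energy with zero-point energy, above the separated molecules.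

With enthalpy, the calculation has a barrier of 23.6 kcal/mol at ωB97M-V/def2-TZVP//B3LYP-D3(BJ)/def2-SVP in the gas phase, in enthalpy, above the separated molecules.

Now free energy, where the step has a barrier of 38.7 kcal/mol at ωB97M-V/def2-TZVP//B3LYP-D3(BJ)/def2-SVP in the gas phase, in free energy (harmonic, 1 atm), above the separated molecules.

Treating the low modes after Grimme, the same saddle point carries a barrier of 39.2 kcal/mol at ωB97M-V/def2-TZVP//B3LYP-D3(BJ)/def2-SVP in the gas phase, in free energy (low modes after Grimme, 1 atm), above the separated molecules.

The last thing to vary is the reference state. The standard state of a free energy for dissolved molecules is a fixed reference concentration, and each molecule's free energy is counted at that concentration.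

For the harmonic treatment, the step then has a barrier of 36.8 kcal/mol at ωB97M-V/def2-TZVP//B3LYP-D3(BJ)/def2-SVP in the gas phase, in free energy (harmonic, 1 M), above the separated molecules.

The low-mode treatment comes out at a barrier of 37.3 kcal/mol at ωB97M-V/def2-TZVP//B3LYP-D3(BJ)/def2-SVP in the gas phase, in free energy (low modes after Grimme, 1 M), above the separated molecules.

Next, the starting point of the count. The two partners also form a complex, a minimum of its own at the reactant end of the path. From there the step has a barrier of 28.2 kcal/mol at ωB97M-V/def2-TZVP//B3LYP-D3(BJ)/def2-SVP in the gas phase, in electronic energy, above the complex of the two partners.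

The free-energy count from the same minimum comes out as a barrier of 31.5 kcal/mol at ωB97M-V/def2-TZVP//B3LYP-D3(BJ)/def2-SVP in the gas phase, in free energy (low modes after Grimme, 1 atm), above the complex of the two partners.

How far apart do the two zeros lie? Counted from the complex of the two partners the barrier in electronic energy at B3LYP-D3(BJ)/def2-SVP in the gas phase is 7.3 kcal/mol higher than counted from the separated molecules. One caution: in a basis of this size each partner borrows the other's basis functions once the two are close, which lowers the complex and the transition state by a few kcal/mol against the separated molecules (basis-set superposition).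

Now for where the step leads.

The step has a reaction energy of 3.3 kcal/mol at ωB97M-V/def2-TZVP//B3LYP-D3(BJ)/def2-SVP in the gas phase, in electronic energy, between the minima at the two ends of the path.

The path also has a reaction energy of 10.1 kcal/mol at B3LYP-D3(BJ)/def2-SVP in the gas phase, in electronic energy, between the minima at the two ends of the path.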